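`CC(=O)[C:1](C)=[N+:9]=[N-:2].Cl[C:7]#[CH:5]`

Bonds to make and break, by label, among C1, C7, N2, C5 and N9, starting from the reaction as drawn: `CC(=O)[C:1](C)=[N+:9]=[N-:2].Cl[C:7]#[CH:5]>>CC(=O)[C@:1]1(C)[N:9]=[N:2][CH:5]=[C:7]1Cl`.

The step drawn here, read from left to right, is a 1,3-dipolar cycloaddition of a diazo compound to an alkyne.

The partners come up for a look one at a time. `CC(=O)[C:1](C)=[N+:9]=[N-:2]` is the diazo compound. Its C1 is doubly bonded to N9, and N9 is doubly bonded to N2, with the formal plus charge on N9 and the formal minus charge on N2. C1 carries two further groups, a methyl group and an acetyl group, so the carbonyl carbon of a ketone stands directly next to C1. The other partner, `[CH:5]#[C:7]Cl`, is chloroethyne: C7 and C5 are joined by a triple bond, chlorine is on C7 and hydrogen is on C5. That is the whole molecule, with a substituent on one alkyne carbon only.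

Now the changes. Two bonds form, C1-C7 and N2-C5. So the diazo carbon C1 pairs with the chlorine-bearing carbon C7, and the end nitrogen N2 pairs with C5, the carbon that carries the hydrogen. No bond breaks outright. C1-N9 drops to a single bond. C7-C5 drops from a triple to a double bond. N9-N2 is drawn as a double bond on both sides of the arrow, so the drawings alone give it no change. The formal charges on N9 and N2 are gone in the drawn product.

The product is `CC(=O)[C@:1]1(C)[N:9]=[N:2][CH:5]=[C:7]1Cl`. Going round its five-membered ring, the atoms are C1, N9, N2, C5 and C7, and C7 closes back onto C1. The ring has two double bonds, one between N9 and N2 and one between C5 and C7. C1 is the one ring atom with four single bonds, and its four neighbours are N9, C7, the methyl carbon and the acetyl carbon. It is a stereocentre, drawn with one configuration. Chlorine stays on C7, which now neighbours C1, so the chlorine-bearing carbon and the carbon with the acetyl group end up adjacent. Hydrogen stays on C5, which neighbours N2. Methyl and acetyl come through as they were, with none of their bonds among those that change.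

At the saddle point the reacting atoms form a ring of five atoms, and the calculation has the acetyl carbonyl group turned s-trans to the C1-N9 bond beside it.

Energies are electronic, at B3LYP-D3(BJ)/def2-SVP in the gas phase, counted from the complex of the two partners; how far a bond has come means the share made of its change in Wiberg bond order between the path's two ends.

18.6 kcal/mol up to the saddle point, -45.6 kcal/mol from end to end of the path.

The saddle point has C1-C7 at 2.28 Å (bond order 0.27) and N2-C5 at 2.25 Å (bond order 0.28).

26%: so far, on the mean, the two forming bonds have come at the saddle point; over 233 steps of the class, computed alike, the median is 27%, and the middle eight tenths run from 23% to 30%: this step lies inside that span.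

Cut in two at their median reaction energy, -44.0 kcal/mol, these steps part so: the more downhill half has its saddle points at a median of 25%, the other half at 28%: in this class the bonds have come less far at the saddle points of the more downhill steps; this step is of the more downhill half.

Three classes computed alike, in the order of their median reaction energies, each with that median and with the median of how far the bonds have come at its saddle points: this step's class, 233 steps: -44.0 kcal/mol, 27%; a 1,3-dipolar cycloaddition of a diazo compound to an alkene, 657 steps: -23.3 kcal/mol, 34%; a loss of carbon monoxide from a pyrrole-2,3-dione to an imidoylketene, 49 steps: +39.7 kcal/mol, 75%.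

A next step of this step's class has 4 points to allow for around the class's median: eight of ten or more of its steps keep within that; less far the more downhill that next step is. At the more reliable ωB97M-V/def2-TZVP the median reaction energy for the 1,3-dipolar cycloaddition of a diazo compound to an alkene would be about -31 kcal/mol in place of -23.3 kcal/mol. At ωB97M-V/def2-TZVP the median reaction energy for the loss of carbon monoxide from a pyrrole-2,3-dione to an imidoylketene would be about +31 kcal/mol in place of +39.7 kcal/mol.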